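Question: which bonds change in the step `CC(=O)c1cccc([C:9]#[N+:7][S-:4])c1.[CH:5]#[CH:8]>>CC(=O)c1cccc(-[c:9]2[n:7][s:4][cH:8][cH:5]2)c1`, and how high is its barrier in the calculation?

Two bonds have to be made, C9-C5 and S4-C8, and no bond has to be broken outright. C9-N7 and C5-C8 are both drawn as triple bonds on the left of the arrow and both stand as ring bonds on the right, so each goes down in order.

Now the two partners. The first is a nitrile sulfide: C9 hangs on an aryl ring and is triply bonded to N7, and N7 is joined to the terminal S4. As drawn, N7 bears a formal positive charge and S4 a formal negative one. The second partner is ethyne, with C5 and C8 each carrying one hydrogen. These two ends of ethyne are alike as drawn, so either end can meet either terminus of the chain and the same product results.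

C9 and S4 are the two termini of the chain C9, N7, S4, and these are the atoms that receive the ethyne carbons: C9 takes C5 and S4 takes C8, in the same step. The nitrogen-sulfur link stays in place. Walking round the new ring gives C9, N7, S4, C8, C5 and back to C9.

The product is an isothiazole, a five-membered ring with its nitrogen and sulfur side by side. As drawn, it has no formal charge on any atom. The acetyl group stands meta to the new ring on the aryl ring, and no bond of that group changes. Both hydrogens of ethyne stay on their carbons.

Energies are electronic, at B3LYP-D3(BJ)/def2-SVP; the barrier is counted from the complex of the two partners; each number in a solvent rests on single points at the gas-phase geometries and is set against the gas phase; 0.5 kcal/mol or less counts as about the same. The calculation assigns this step a barrier of 12.4 kcal/mol in the gas phase. For acetonitrile, the conductor-like model raises the barrier by 0.4 kcal/mol; SMD raises it by 0.1 kcal/mol: both count as about the same as in the gas phase. For toluene, the conductor-like model raises the barrier by 0.2 kcal/mol; SMD raises it by 0.2 kcal/mol: both count as about the same as in the gas phase. In the conductor-like model the barrier comes out about the same in acetonitrile and in toluene: 0.2 kcal/mol apart. Charges are IAO charges. The labelled atoms are C9, N7 and S4 of the nitrile sulfide and C5 and C8 of ethyne, and at them C9-C5 and S4-C8 form and C9-N7 and C5-C8 go down in order. At the transition state the labelled atoms bear about as much charge, signs aside, as at the reactant end of the path. Take 100 steps computed alike whose labelled atoms bear about as much charge, signs aside, at the transition state: acetonitrile in the conductor-like model lowers the barrier in 48 of them, leaves it about the same in 35 and raises it in 17; this step is among the 35 with about the same barrier; in SMD acetonitrile leaves this step's barrier about the same.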